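What happens to the atoms in this step, and how high is its barrier?

A phenyl ring and a methyl group stand at the two ends of the chain in `C/[CH:1]=[CH:7]/[CH:4]=[CH:10]\[CH:6]=[CH:5]/[CH2:11]c1ccccc1>>C[CH2:1]\[CH:7]=[CH:4]/[CH:10]=[CH:6]\[CH:5]=[CH:11]/c1ccccc1`. The step drawn here, read from left to right, is a [1,7]-sigmatropic hydrogen shift.

Take the reactant from the phenyl end. C11 is a methylene carbon: it bears the phenyl ring, the hydrogen H11 and a second hydrogen, and a single bond joins it to C5. From C5 the chain runs on through three double bonds set apart by single bonds: C5 is double-bonded to C6, C6 single-bonded to C10, C10 double-bonded to C4, C4 single-bonded to C7, and C7 double-bonded to C1. C5, C6, C10, C4 and C7 each bear one hydrogen and no other group. C1, at the other end of the chain, bears one hydrogen and the methyl group. The two carbons that exchange H11 are C11, next to the phenyl ring, and C1, next to the methyl group, with five carbons between them.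

In the step, the H11-C11 bond breaks and the H11-C1 bond forms. Along the chain every bond changes its drawn order. C11-C5 rises to a double bond, C6-C10 rises to a double bond and C4-C7 rises to a double bond, while C5-C6 drops to a single bond, C10-C4 drops to a single bond and C7-C1 drops to a single bond. In the product C1 bears two hydrogens and the methyl group, and C11 bears one hydrogen and the phenyl ring.

Both barriers are electronic energies in the gas phase, counted from the reactant at its lowest located minimum, on geometries from B3LYP-D3(BJ)/def2-SVP. +6.5 kcal/mol: by so much this step's barrier moves from B3LYP-D3(BJ)/def2-SVP, 21.3 kcal/mol, to ωB97M-V/def2-TZVP, 27.8 kcal/mol. Eight of ten of the 151 steps of its class computed alike show a move between +5.7 kcal/mol and +7.3 kcal/mol, with a median of +6.5 kcal/mol: this step lies inside that span. For a next step of this class computed alike: add the class's median to the barrier at B3LYP-D3(BJ)/def2-SVP and allow for 0.8 kcal/mol: so near the sum came to the barrier at ωB97M-V/def2-TZVP in eight of ten or more of these steps. For this step the sum is 27.8 kcal/mol and the barrier at ωB97M-V/def2-TZVP 27.8 kcal/mol: 0.0 kcal/mol apart, within the allowance.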